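What does the step `C/C(C1OCCO1)=[C:1]1/[CH2:4][C:2](=O)[O:8]1>>CC(C1OCCO1)=[C:1]=[O:8].O=[C:2]=[CH2:4]` do to the bonds of its reactant, and which molecules stand on the product side? As drawn, C1 is joined by an exocyclic double bond to a carbon carrying a methyl group and a dioxolane ring, C4 is a methylene carbon, and C2 carries a carbonyl oxygen. As drawn, from left to right, this step is a [2+2] cycloreversion of a 4-alkylidene beta-lactone to two ketenes. The reactant `C/C(=C1/CC(=O)O1)C1OCCO1` is one molecule with two rings: the four-membered lactone and the five-membered dioxolane. The product side holds two molecules. The first, `CC(C1OCCO1)=[C:1]=[O:8]`, is the substituted ketene, with C1 as its central carbon and O8 as its oxygen, and the methyl group and the dioxolane ring stand on its terminal carbon. The second, `O=[C:2]=[CH2:4]`, is the unsubstituted ketene, with C4 as its methylene end and C2 as its central carbon. The bonds that are gone are C4-C1 and C2-O8, two ring bonds that share no atom. C4-C2 rises to a double bond, and O8-C1 rises to a double bond. No bond joins a pair of atoms that stood unbonded in the reactant. Throughout this class one molecule becomes two; a reaction energy here is the product side's energy less the reactant side's, taken between the separate, relaxed molecules of the two sides; a single level serves throughout, B3LYP-D3(BJ)/def2-SVP in the gas phase, for geometries and harmonic frequencies too. For this step the calculation gives a reaction energy of 30.1 kcal/mol in electronic energy and of 25.2 kcal/mol with zero-point energy: its correction is -4.9 kcal/mol. Every vibration keeps some energy even at absolute zero, its zero-point energy, and the correction is the change of that energy; two molecules made from one have fewer vibrations together than the one had. Whatever the class, over 8,900 computed steps in which one molecule becomes two, the largest with 27 non-hydrogen atoms, -3.7 kcal/mol is the median correction, and from -5.0 kcal/mol to -2.4 kcal/mol lie four in five; for a step whose class is not counted, that gives the rule by the count of molecules: electronic reaction energy less 3.7 kcal/mol, margin 1.3 kcal/mol. In this class by itself 55 steps are counted: a median correction of -4.9 kcal/mol, with four in five from -5.3 kcal/mol to -4.5 kcal/mol; the step told here stands inside that range. The class's rule gives a further step's reaction energy with zero-point energy as its electronic reaction energy less 4.9 kcal/mol, and its margin is 0.4 kcal/mol, that range's farthest reach from its median, which covers at least four in five of the counted steps; what the margin covers is the correction's spread, not the error of a reaction energy. This step by the count of molecules: 26.4 kcal/mol, against 25.2 kcal/mol from the calculation, a gap of 1.2 kcal/mol, inside the count's margin of 1.3 kcal/mol. With the class's median, 30.1 kcal/mol less 4.9 kcal/mol, the estimate for this step, 25.2 kcal/mol, meets the computed value to the tenth; the nearer estimate is the class's.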